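`CCC[CH-:9][S@+:4](C)[CH:7](C)[CH3:5]`

The reactant carries its negative charge on C9, a carbon with a propyl chain that is bonded to the positively charged S4. S4 also holds a methyl group and C7, and C7 bears a methyl group and the methyl carbon C5, which carries H5. The reaction as drawn is `CCC[CH-:9][S@+:4](C)[CH:7](C)[CH3:5]>>CCC[CH2:9][S:4]C.C[CH:7]=[CH2:5]`. As drawn, from left to right, this step is an alpha',beta elimination of a free sulfonium ylide over five centres, the ylide carbon taking the beta hydrogen, giving an alkene and a sulfide. In the drawing, H5-C9 forms, H5-C5 and C7-S4 break, and C5-C7 rises to a double bond. S4 keeps its methyl group and C9, which gives the sulfide `CCCCSC`, and C5 and C7 leave as the alkene `C=CC`.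

The saddle point and the minima on both sides were optimised at B3LYP-D3(BJ)/def2-SVP, and every other level here is a single point on those structures. How high is the barrier on these structures, what is the reaction energy, and how far do the two numbers differ from level to level? Unless the sentence names something else, read every energy as electronic energy at B3LYP-D3(BJ)/def2-SVP in the gas phase and every barrier as measured from the reactant at its lowest located minimum. The calculation assigns the step a barrier of 9.3 kcal/mol at B3LYP-D3(BJ)/def2-SVP in the gas phase, in electronic energy, above the reactant at its lowest located minimum. For the step as a whole, it yields a -31.4 kcal/mol reaction energy at B3LYP-D3(BJ)/def2-SVP in the gas phase, in electronic energy, between the separate, relaxed molecules of the two sides.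

Next comes PBE0-D3(BJ)/def2-SVP, which keeps the basis set and takes another functional. This single point gives a barrier of 10.8 kcal/mol at PBE0-D3(BJ)/def2-SVP//B3LYP-D3(BJ)/def2-SVP in the gas phase, in electronic energy, above the reactant at its lowest located minimum. For the overall step it returns a -27.0 kcal/mol reaction energy at PBE0-D3(BJ)/def2-SVP//B3LYP-D3(BJ)/def2-SVP in the gas phase, in electronic energy, between the separate, relaxed molecules of the two sides. Going from B3LYP-D3(BJ)/def2-SVP to PBE0-D3(BJ)/def2-SVP//B3LYP-D3(BJ)/def2-SVP, in electronic energy in the gas phase, raises the barrier, counted from the reactant at its lowest located minimum, by 1.5 kcal/mol. Then PBE0-D3(BJ)/def2-TZVP changes the basis set alone. Its single point yields a barrier of 14.7 kcal/mol at PBE0-D3(BJ)/def2-TZVP//B3LYP-D3(BJ)/def2-SVP in the gas phase, in electronic energy, above the reactant at its lowest located minimum. The overall step then stands at a -24.3 kcal/mol reaction energy at PBE0-D3(BJ)/def2-TZVP//B3LYP-D3(BJ)/def2-SVP in the gas phase, in electronic energy, between the separate, relaxed molecules of the two sides. Going from B3LYP-D3(BJ)/def2-SVP to PBE0-D3(BJ)/def2-TZVP//B3LYP-D3(BJ)/def2-SVP, in electronic energy in the gas phase, raises the barrier, counted from the reactant at its lowest located minimum, by 5.4 kcal/mol.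

The next functional appears with two basis sets, beginning at M06-2X/6-311+G(d,p). There the step carries a barrier of 15.0 kcal/mol at M06-2X/6-311+G(d,p)//B3LYP-D3(BJ)/def2-SVP in the gas phase, in electronic energy, above the reactant at its lowest located minimum. Across the step this single point assigns a -33.4 kcal/mol reaction energy at M06-2X/6-311+G(d,p)//B3LYP-D3(BJ)/def2-SVP in the gas phase, in electronic energy, between the separate, relaxed molecules of the two sides. Going from B3LYP-D3(BJ)/def2-SVP to M06-2X/6-311+G(d,p)//B3LYP-D3(BJ)/def2-SVP, in electronic energy in the gas phase, raises the barrier, counted from the reactant at its lowest located minimum, by 5.7 kcal/mol. The other basis set of this pair gives M06-2X/def2-TZVP. On the same structures, the step now has a barrier of 17.9 kcal/mol at M06-2X/def2-TZVP//B3LYP-D3(BJ)/def2-SVP in the gas phase, in electronic energy, above the reactant at its lowest located minimum. The overall balance comes to a -29.7 kcal/mol reaction energy at M06-2X/def2-TZVP//B3LYP-D3(BJ)/def2-SVP in the gas phase, in electronic energy, between the separate, relaxed molecules of the two sides. Going from B3LYP-D3(BJ)/def2-SVP to M06-2X/def2-TZVP//B3LYP-D3(BJ)/def2-SVP, in electronic energy in the gas phase, raises the barrier, counted from the reactant at its lowest located minimum, by 8.6 kcal/mol.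

The series closes with ωB97X-D/6-311+G(d,p), a further functional. Its single point provides a barrier of 15.4 kcal/mol at ωB97X-D/6-311+G(d,p)//B3LYP-D3(BJ)/def2-SVP in the gas phase, in electronic energy, above the reactant at its lowest located minimum. For reactant and products it supplies a -33.8 kcal/mol reaction energy at ωB97X-D/6-311+G(d,p)//B3LYP-D3(BJ)/def2-SVP in the gas phase, in electronic energy, between the separate, relaxed molecules of the two sides. Going from B3LYP-D3(BJ)/def2-SVP to ωB97X-D/6-311+G(d,p)//B3LYP-D3(BJ)/def2-SVP, in electronic energy in the gas phase, raises the barrier, counted from the reactant at its lowest located minimum, by 6.1 kcal/mol.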